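The forecaster thought at once of a carbamoyl group walking along one edge of a three-membered ring. The drawn structures allow that reading. In the reactant `N[C:3](=O)[C@H:4]1C[NH:8]1` the carbonyl carbon C3 hangs on the ring carbon C4. In the product `N[C:3](=O)[NH+:8]1C[CH-:4]1` it sits on the ring nitrogen N8. Two bonds change: C3-C4 breaks and C3-N8 forms. The three reacting atoms make a ring of three at the saddle point. As drawn, the product carries a positive formal charge on N8 and a negative one on C4.

What would a reader need to know in order to guess the height of the climb? The forecaster reasoned that separated charges with no surrounding medium to support them would be costly. It reasoned that the carbonyl group would stay with C3 and would stabilise neither end of the breaking bond. The aziridine ring was expected to survive the step, so the forecaster expected no help from ring opening. From all this the product should lie high above the reactant. The forecaster concluded that the transition state would look like the product, with the new bond to nitrogen expected close to its final length and the old bond to carbon expected to be stretched. The barrier, it thought, would stand only a little above the reaction energy.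

Where do the atoms stand at the saddle point? The calculation gives lengths of 1.50 Å for C3-N8 and 1.91 Å for C3-C4 at the transition state. For a yardstick on the old bond, the calculation gives a C3-C4 distance of 1.51 Å at the reactant end of the path. For the new one it gives a C3-N8 distance of 1.48 Å at the product end of the path.

Lengths alone leave open how far each bond has changed. A convention is needed here: by bond order is meant the Wiberg bond order in the IAO basis, by charge the IAO charge, at B3LYP-D3(BJ)/def2-SVP. The calculation then gives a bond order of 0.77 for C3-N8 at the transition state and a bond order of 0.42 for C3-C4. Counted as progress, C3-N8 has made 88% of its change in bond order, while C3-C4 has made 57% of its change in bond order. As for the sequence, along the path C3-C4 lags behind C3-N8, and along the path the bonds change in one stage.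

Where does the charge go? On the ring carbon the calculation finds C4 with a charge of -0.08 e at the reactant end of the path. At the saddle point it finds C4 with a charge of -0.29 e at the transition state and N8 with a charge of -0.21 e.

Now the energies, and with them one more convention: unless something else is named, an energy here is an electronic energy at ωB97M-V/def2-TZVP on geometries from B3LYP-D3(BJ)/def2-SVP in the gas phase, and a barrier is counted from the minimum at the reactant end of the path. How high does the product lie? The calculation gives a reaction energy of 48.7 kcal/mol in electronic energy between the minima at the two ends of the path at ωB97M-V/def2-TZVP//B3LYP-D3(BJ)/def2-SVP in the gas phase. How high is the saddle point, and does the answer depend on the functional? According to the calculation, on this one geometry the barrier in electronic energy above the minimum at the reactant end of the path in the gas phase comes to 70.0 kcal/mol at B3LYP-D3(BJ)/def2-SVP, 68.1 kcal/mol at M06-2X/def2-TZVP and 68.2 kcal/mol at ωB97M-V/def2-TZVP. At this last level the barrier stands further above the reaction energy than the forecaster expected.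

There remain the four guesses. On the new bond to nitrogen: the blind forecast of 1.65 Å for C3-N8 at the transition state came out 0.15 Å too long, which counts as a hit. On the old bond to carbon: the forecast of 2.05 Å for C3-C4 came out 0.14 Å too long, which counts as a hit. On the place of the saddle point along the path: the blind forecast that the transition state would be late holds: this is a late transition state. On the height of the climb: the blind forecast of 55.0 kcal/mol for the barrier in electronic energy above the minimum at the reactant end of the path at ωB97M-V/def2-TZVP//B3LYP-D3(BJ)/def2-SVP in the gas phase came out 13.2 kcal/mol too low.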